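`C[C:2](=[CH2:6])[N-:3][N+:1]#[C:4]C1CCC1`

I start with the groups. C4 carries a cyclobutyl ring. C2 carries a methyl group and is doubly bonded to C6, a methylene end. C6 carries two hydrogens and no other substituent. N3 sits on C2 and bears the formal negative charge. N1 sits between N3 and C4 and bears the formal positive charge. C4 is triply bonded to N1. That makes a chain of five atoms in a row: C6, C2, N3, N1, C4. Its two ends are C6 and C4.

The step as drawn is `C[C:2](=[CH2:6])[N-:3][N+:1]#[C:4]C1CCC1>>C[C:2]1=[N:3][N:1]=[C:4](C2CCC2)[CH2:6]1`.

The step drawn here, read from left to right, is a 1,5-electrocyclisation of an N-vinyl nitrile imine.

I read the changes off the two drawings. One bond forms, C4-C6. The new bond joins the two ends of that chain. C2-C6 drops to a single bond. N3-C2 rises to a double bond. C4-N1 goes from triple to double as drawn. The product holds a five-membered ring, with the methyl group and the cyclobutyl ring outside it. It carries no formal charges.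

So far that is only drawing. What is open is the energy and the timing. I fix my terms for both. The setting, unless another is named: electronic energy, B3LYP-D3(BJ)/def2-SVP, the gas phase, with a barrier measured from the minimum at the reactant end of the path. By bond order is meant the Wiberg bond order in the IAO basis. The path runs in one stage.

I commit to one bond as my marker. The bond to watch is C4-C6. The point at 2% of the stretch of the path in which the bonds change has an electronic energy at B3LYP-D3(BJ)/def2-SVP in the gas phase of 13.1 kcal/mol above the minimum at the reactant end of the path, with 2.68 Å for C4-C6 (bond order 0.13).

Where does the transition state lie? The transition state comes at 31% of the stretch of the path in which the bonds change.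

Is it early or late? Early or late is judged here by the bond order: the forming bond has come 26% of its way at the transition state (early under 40%, late over 60%), which makes it early; the place on the way, in per cent of the stretch, is a second measure.

How high is the climb to it? The calculation gives a barrier that comes to 17.2 kcal/mol above the minimum at the reactant end of the path, in electronic energy at B3LYP-D3(BJ)/def2-SVP in the gas phase. Beside it stands a barrier that comes to 14.2 kcal/mol above the minimum at the reactant end of the path, in electronic energy at ωB97M-V/def2-TZVP//B3LYP-D3(BJ)/def2-SVP in the gas phase.

Where on the stretch does C4-C6 reach the middle of its change? C4-C6 reaches half of its change at 49% of the stretch of the path in which the bonds change.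

I go on along the path and look at C4 and C6 once more. The point at 73% of the stretch of the path in which the bonds change has an electronic energy at B3LYP-D3(BJ)/def2-SVP in the gas phase of 2.3 kcal/mol below the minimum at the reactant end of the path, with 1.94 Å for C4-C6 (bond order 0.80).

The point at 73% of that stretch is not the path's end: its energy stands 37.4 kcal/mol above the minimum at the product end of the path. The step has a reaction energy that comes to -39.7 kcal/mol between the minima at the two ends of the path, in electronic energy at B3LYP-D3(BJ)/def2-SVP in the gas phase. This step's reaction energy is better taken from ωB97M-V/def2-TZVP, which on the same geometries gives -50.2 kcal/mol.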